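`C=[C:6]1[CH:2]=[N:14][N:4]=[C:13]1N>>C=[C:6]=[CH:2]/[N:14]=[N:4]/[C-:13]=[NH2+]` is the first reaction and `O[C:1](OC[CH:12]=[CH2:15])([NH2:3])[CH3:8]>>O[C:1](OC[CH:12]([CH3:15])[NH2:3])=[CH2:8]` is the second reaction. Which of the two barriers, that of the opening of a five-membered diaza ring or that of the paired shift of an amino group and a hydrogen along an open chain, stands higher in free energy, and how close do the two lie in electronic energy?

The reactant of the first reaction, `C=[C:6]1[CH:2]=[N:14][N:4]=[C:13]1N`, is a ring of five atoms, three carbons and two nitrogens. Going round, the ring runs from C6 to C2, N14, N4 and C13 and back to C6. C6 carries a methylene group through a double bond outside the ring, C2 carries one hydrogen, and C13 carries an amino group. Within the ring C2 and N14 are drawn doubly bonded, N14 and N4 singly, N4 and C13 doubly. Two hydrogens sit on the methylene group, one on C2 and two on the amino nitrogen: five bonds to hydrogen in the whole molecule. One bond of the ring is cut: C13-C6 breaks. No bond forms. What remains of the change is a redistribution of double bonds along the chain. C6-C2 rises to a double bond, C2-N14 drops to a single bond, N4-N14 rises to a double bond, and N4-C13 drops to a single bond. The product `C=[C:6]=[CH:2]/[N:14]=[N:4]/[C-:13]=[NH2+]` is an open chain. At one end C6 stands in the middle of two cumulated double bonds, one to the methylene carbon and one to C2, an allene unit. In the middle N14 and N4 make an azo group. At the other end C13 keeps two neighbours. It is drawn with a formal negative charge and a double bond to its nitrogen, which bears both of its hydrogens and a formal positive charge. All five hydrogens stay on the atoms that held them at the start.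

The reactant of the second reaction, `O[C:1](OC[CH:12]=[CH2:15])([NH2:3])[CH3:8]`, is an open chain. Its centre is C1, a saturated carbon with four different groups: a hydroxyl group, the amino group N3, the methyl group C8, one of whose hydrogens is H8, and an allyloxy group. In the allyloxy group an oxygen and a methylene link lead from C1 to the double bond between C12 and the terminal C15. The drawing holds eleven bonds to hydrogen: three on C8, two on N3, one on the hydroxyl oxygen, two on the methylene link, one on C12 and two on C15. Two bonds break and two form. C1-N3 breaks and C12-N3 forms; the amino group moves from C1 to C12. C8-H8 breaks and C15-H8 forms; H8 moves from the methyl group to the end of the alkene. C1-C8 rises to a double bond and C12-C15 drops to a single bond. In the product `O[C:1](OC[CH:12]([CH3:15])[NH2:3])=[CH2:8]` C1 is an alkene carbon that bears the hydroxyl group and the ether oxygen, with C8 a terminal methylene group. C12 is saturated and carries the amino group and the methyl group made from C15.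

Both molecules bear a primary amino group and a terminal methylene group, and in both the double bonds stand in other places at the end. At the saddle point the reacting atoms of the first reaction form a ring of five atoms, those of the second reaction a ring of six atoms. The first reaction opens a ring that is there at the start, while the second reaction goes from chain to chain. The first reaction's product is drawn with two formal charges, the second reaction's with none. Oxygen is present in the second reaction alone. Read off the drawings, one or more of the bonds that form or break in the second reaction end at a hydrogen atom, in the first reaction none does; both start from one molecule and end as one.

The level is ωB97M-V/def2-TZVP on geometries from B3LYP-D3(BJ)/def2-SVP in the gas phase throughout; each barrier is counted from the minimum at the reactant end of the path. A frequency calculation at B3LYP-D3(BJ)/def2-SVP gives the zero-point and thermal terms; the temperature is 298.15 K. The first reaction's barrier in kcal/mol: electronic energy 67.8; with zero-point energy 65.2; enthalpy 65.5; free energy (harmonic, 1 atm) 64.8; free energy (low modes after Grimme, 1 M) 64.8. From electronic energy to free energy, the second reaction's barrier in kcal/mol reads 68.8 (electronic energy), 66.3 (zero-point energy added), 65.1 (enthalpy), 68.1 (free energy, harmonic, 1 atm), 67.7 (free energy, low modes after Grimme, 1 M). From 1 atm to 1 M neither free-energy barrier moves: in each reaction one species becomes one saddle point. Apart from the standard state, the last step moves the first reaction's barrier by 0.0 and the second's by -0.4 kcal/mol: the low modes' treatment after Grimme.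

For the ring opening and the paired shift, zero-point energy shifts the first reaction's barrier by -2.6 and the second's by -2.5 kcal/mol: the two steps are about the same. On the side of the bonds to hydrogen, above 2,500 cm-1 the first reaction has five modes in the reactant and five at the saddle point, the second eleven and ten; in both the first count equals the number of bonds to hydrogen atoms. In the second reaction C8-H8 breaks and C15-H8 forms; the modes above 2,500 cm-1 move the first reaction's barrier by -0.4 and the second's by -5.1 kcal/mol: the second reaction's part is the lower by 4.7 kcal/mol; all other modes together move the first's by -2.2 and the second's by +2.6 kcal/mol. Across pairs built like the ring opening and the hydrogen shift, this pair's two zero-point steps are about the same; in 79 of 100 pairs of this kind the zero-point step is the lower where a hydrogen is among the atoms whose bonds form or break. For the opening of the diaza ring, -2.6 kcal/mol is the first reaction's zero-point step; the 206 reactions from one molecule with no hydrogen among the atoms whose bonds form or break, whose changing bonds close a ring of five, have a median of -2.5, with the first tenth at -4.4 and the last at -0.4 kcal/mol: it lies between the two tenths. Turning to the migration of H8 from C8 to C15, the second reaction's zero-point step, -2.5 kcal/mol, lies above the last tenth of the 830 reactions from one molecule, where a hydrogen goes from carbon to carbon: median -3.7, first and last tenth -5.2 and -2.7 kcal/mol. Between the ring opening and the paired shift of amino group and hydrogen, the two barriers, within 1.0 kcal/mol of each other in electronic energy, lie 2.9 kcal/mol apart in free energy (low modes after Grimme, 1 M), the second reaction's the higher.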